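Start with the groups you can read off the reacting atoms in `COC(=O)[C:6]#[N+:1][S-:8].C[C:4](C)=[CH:5]CC#N>>COC(=O)[C:6]1=[N:1][S:8][C:4](C)(C)[C@H:5]1CC#N`. As drawn, from left to right, this step is a 1,3-dipolar cycloaddition of a nitrile sulfide to an alkene.

What sits on the nitrile sulfide `COC(=O)[C:6]#[N+:1][S-:8]`? A methyl ester group is attached to C6, and C6 is triply bonded to N1, which bears the formal positive charge. S8, bonded to N1, bears the formal negative charge. And what about the alkene `C[C:4](C)=[CH:5]CC#N`? Its double bond joins C4 to C5. C4 carries two methyl groups, while C5 carries one hydrogen and a methylene group that ends in the cyano group.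

The product `COC(=O)[C:6]1=[N:1][S:8][C:4](C)(C)[C@H:5]1CC#N` is one neutral molecule with a five-membered ring made of C6, N1, S8, C4 and C5. Which bonds are new? C6-C5 forms and S8-C4 forms, each joining one starting molecule to the other. Which bonds are gone? No bond breaks: C5-C4 drops to a single bond, and C6-N1, triple on the left, stands as a double bond in the ring. The formal charges on N1 and S8 are gone as well. C5 is drawn as a stereocentre in the product.

The comparison is of electronic energies in the gas phase; each reaction energy is taken between the separate, relaxed molecules of the two sides; the geometries come from B3LYP-D3(BJ)/def2-SVP and stay the same at both levels. This step's reaction energy is -49.1 kcal/mol at B3LYP-D3(BJ)/def2-SVP and -57.4 kcal/mol at ωB97M-V/def2-TZVP: a shift of -8.3 kcal/mol. Over 792 counted steps of this class, the same change of level shifts the reaction energy by -7.6 kcal/mol in the median, by -9.4 kcal/mol to -6.3 kcal/mol in eight of ten; this step, one of those counted, lies inside that span. As to a further step of the class, take 7.6 kcal/mol off its reaction energy at B3LYP-D3(BJ)/def2-SVP to estimate the one at ωB97M-V/def2-TZVP, with a margin of 1.8 kcal/mol (how far the span above reaches from its median); the margin is on the shift between the two levels alone, not on how accurate either level is. For this step the rule yields -49.1 kcal/mol less 7.6 kcal/mol, that is -56.7 kcal/mol, where ωB97M-V/def2-TZVP gives -57.4 kcal/mol, a gap of 0.7 kcal/mol, inside the margin.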